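Before anything is computed, what sits on the reacting atoms can simply be read off. In `CC[C:3](C)=[N+:7]=[N-:8]` the carbon C3 carries a methyl group and an ethyl group and is double-bonded to N7, and N7 is double-bonded in turn to the terminal nitrogen N8. In `CCOC(=O)C[C:9]#[CH:6]` the triple bond joins C6, which bears a hydrogen, to C9, which bears a methylene group. That methylene leads on to the ester group. The alkyne thus has one bare end and one substituted end, and the ester group stands one methylene away from the triple bond.

What has to be settled next is how these two molecules can join. The chain of C3, N7 and N8 has C3 and N8 as its ends, the triple bond has C6 and C9 as its ends, and there are two ways to pair them. One pairing gives `CC[C:3](C)=[N+:7]=[N-:8].CCOC(=O)C[C:9]#[CH:6]>>CCOC(=O)C[C:9]1=[CH:6][C@@:3](C)(CC)[N:7]=[N:8]1`. Here C3-C6 forms and N8-C9 forms. In this path, called substituted carbon at nitrogen, the alkyne carbon with the substituent, C9, is bound to N8. The other pairing gives `CC[C:3](C)=[N+:7]=[N-:8].CCOC(=O)C[C:9]#[CH:6]>>CCOC(=O)C[C:9]1=[CH:6][N:8]=[N:7][C@@:3]1(C)CC`. Here C3-C9 forms and N8-C6 forms. In this path, called substituted carbon at carbon, C9 is bound to C3. In both, C3-N7 drops to a single bond and C6-C9 drops to a double bond. The products are the five-membered rings `CCOC(=O)CC1=C[C@@](C)(CC)N=N1` and `CCOC(=O)CC1=CN=N[C@@]1(C)CC`.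

What could be said about the two pairings from the structures alone? The forecaster reasoned that the two alkyl groups on C3 would push electron density into the dipole. It reasoned that the alkyne would be only weakly activated, with the ester group cut off by a methylene. The forecaster argued that the filled orbital of the dipole meeting the empty orbital of the alkyne would govern the reaction. The forecaster thought that C3 would be the nucleophilic end with the largest coefficient and that C6 would be the electrophilic end of the alkyne. The forecaster reasoned that joining C3 to C9 would force the two substituted ends to meet, and that joining C3 to C6 would keep them apart. The forecaster expected that the path substituted carbon at nitrogen would have the lower barrier.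

What follows is electronic energy at ωB97M-V/def2-TZVP on geometries from B3LYP-D3(BJ)/def2-SVP in the gas phase, with each barrier counted from the separated molecules, wherever nothing else is named. The blind forecast that the substituted carbon at nitrogen path would have the lower barrier does not hold: the barrier in electronic energy above the separated molecules at ωB97M-V/def2-TZVP//B3LYP-D3(BJ)/def2-SVP in the gas phase on the substituted carbon at nitrogen path, 11.4 kcal/mol, and that on the substituted carbon at carbon path, 10.8 kcal/mol, are about the same.

How far apart do the two barriers lie, and can a gap of that size be read at all? The barrier in electronic energy above the separated molecules at ωB97M-V/def2-TZVP//B3LYP-D3(BJ)/def2-SVP in the gas phase of the substituted carbon at carbon path and that of the substituted carbon at nitrogen path lie 0.6 kcal/mol apart, which counts as about the same. The substituted carbon at carbon path and the substituted carbon at nitrogen path lie too close to name a winner.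

What has to be known next is what each saddle point looks like. At each one the reacting atoms form a ring of five atoms. The path that joins C3 to C6 shows C3-C6 at 2.24 Å and N8-C9 at 2.39 Å at the transition state of the substituted carbon at nitrogen path. The path that joins C3 to C9 shows C3-C9 at 2.32 Å and N8-C6 at 2.29 Å at the transition state of the substituted carbon at carbon path.

Do distances alone say how far the bonds have come? For that a sceptic wants bond orders. Bond orders are Wiberg bond orders in the IAO basis, at B3LYP-D3(BJ)/def2-SVP. On that measure, the mean share of their change in bond order that the two forming bonds have made at the transition state of the substituted carbon at nitrogen path, 24%, and that at the transition state of the substituted carbon at carbon path, 25%, are about the same. And where on the path does each saddle point stand? The transition state is early in both paths.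

Do the two new bonds of a path keep pace with each other? The synchronicity at the transition state of the substituted carbon at nitrogen path, 0.83, is smaller than that at the transition state of the substituted carbon at carbon path, 0.93.

Could the products tell the paths apart? The reaction energy in electronic energy between the separate, relaxed molecules of the two sides at ωB97M-V/def2-TZVP//B3LYP-D3(BJ)/def2-SVP in the gas phase on the substituted carbon at nitrogen path, -62.9 kcal/mol, and that on the substituted carbon at carbon path, -62.3 kcal/mol, are about the same.

One check remains: what do the same geometries give with the second energy method? The barrier in electronic energy above the separated molecules at B3LYP-D3(BJ)/def2-SVP in the gas phase on the substituted carbon at nitrogen path, 8.7 kcal/mol, is higher than that on the substituted carbon at carbon path, 7.0 kcal/mol.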